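Take the bonds that have to be made and broken in this reaction: `Cc1ccc(/[CH:8]=[CH:6]/[CH2:9][B:4]2OCCO2)cc1>>Cc1ccc([C@H:8]([CH:6]=[CH2:9])[B:4]2OCCO2)cc1`. The step drawn here, read from left to right, is a 1,3-borotropic shift of an allylboron compound. So what has to happen at the labelled atoms? B4-C8 forms and B4-C9 breaks. The boron is bonded to C9 on the left and to C8 on the right. And the carbon chain between them? C9-C6 rises to a double bond, and C6-C8 drops to a single bond.

Now look at what you start from. The reactant has a chain of three carbons: C8, C6 and C9. C8 carries one hydrogen and an aromatic ring, a benzene ring with a methyl group para to the chain. C6 carries one hydrogen. The double bond between C8 and C6 is drawn trans, with the aromatic ring and C9 on opposite sides. C9 is a methylene carbon, and its other partner is B4.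

What sits on the boron? B4 belongs to a five-membered ring made of boron, two oxygens and two carbons. Both oxygens are bonded to B4, and the two ring carbons are methylene groups joined to each other. Neither ring has a bond on your list of changes.

What is new in the product? C8 now bears four different groups: a hydrogen, the aromatic ring, the boron ring through B4, and a vinyl group made of C6 and C9. It is drawn with a defined configuration, and C9 is now the methylene end of the vinyl group.

Both barriers are electronic energies in the gas phase, counted from the reactant at its lowest located minimum, on geometries from B3LYP-D3(BJ)/def2-SVP. This step's barrier is 44.5 kcal/mol at B3LYP/def2-SVP and 42.1 kcal/mol at B3LYP-D3(BJ)/def2-SVP: it moves by -2.4 kcal/mol. Eight of ten of the 47 steps of its class computed alike show a move between -3.0 kcal/mol and -1.5 kcal/mol, with a median of -2.5 kcal/mol: this step lies inside that span. In eight of ten or more of these steps the class's median, added to the barrier at B3LYP/def2-SVP, gave the barrier at B3LYP-D3(BJ)/def2-SVP to within 1.0 kcal/mol: on a next step of the class computed alike allow for that much. On this step itself 44.5 kcal/mol with the median added gives 42.0 kcal/mol, 0.1 kcal/mol from the 42.1 kcal/mol at B3LYP-D3(BJ)/def2-SVP: within that allowance.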